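The 4-fluorophenyl member: `Fc1ccc([C@H:8]2[CH:7]=[CH:5][S:9]2)cc1>>Fc1ccc(/[CH:8]=[CH:7]/[CH:5]=[S:9])cc1`. The 2-chlorophenyl member: `Clc1ccccc1[C@@H:8]1[CH:7]=[CH:5][S:9]1>>Clc1ccccc1/[CH:8]=[CH:7]/[CH:5]=[S:9]`. Each of the two reactions drawn here, read from left to right, is a four-electron ring opening of a 2H-thiete.

The single change between the two structures is the aryl group on C8. In the 4-fluorophenyl member, this group is a benzene ring with fluorine on the carbon opposite the one joined to C8. In the 2-chlorophenyl member, it is a benzene ring with chlorine on a carbon directly adjacent to the one joined to C8. Each reactant contains a four-membered ring of one sulfur and three carbons, with one carbon-carbon double bond. In that ring, C5 and C7 share the double bond, S9 is bonded to both C5 and C8, and C8 carries one hydrogen as well as the aryl group. The bond changes are the same in both members. S9-C8 breaks and the ring opens; no bond forms. S9-C5 rises to a double bond, C7-C8 rises to a double bond, and C5-C7 drops to a single bond. The varied group therefore sits directly on an atom that loses a bond. Each product is an open-chain thioaldehyde with the aryl group on C8 at the chain end, and its C7-C8 double bond is drawn trans.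

No structure is optimised anew in the solvent model: the geometries are the gas-phase ones; electronic energy and the level B3LYP-D3(BJ)/def2-SVP apply to every barrier here; both members' barriers are counted from the reactant at its lowest located minimum; at 1.0 kcal/mol or less a gap counts as too close to call. In the gas phase, the 4-fluorophenyl member has a barrier of 14.0 kcal/mol and the 2-chlorophenyl member one of 15.2 kcal/mol, a gap of 1.2 kcal/mol with the 4-fluorophenyl member as the lower. The 4-fluorophenyl member's barrier stands at 13.1 kcal/mol and the 2-chlorophenyl member's at 14.6 kcal/mol in a conductor-like polarizable continuum model of toluene, a gap of 1.5 kcal/mol with the 4-fluorophenyl member as the lower. Set against the gas phase, the conductor-like model of toluene moves the 4-fluorophenyl member's barrier by -0.9 kcal/mol and the 2-chlorophenyl member's by -0.6 kcal/mol; the gap, the 2-chlorophenyl member's barrier less the 4-fluorophenyl member's, goes from +1.2 kcal/mol to +1.5 kcal/mol: a move of 0.3 kcal/mol. With 114 pairs of 91 reactions of this class counted, a barrier's move has a median size of 0.6 kcal/mol, a gap's move one of 0.2 kcal/mol, and eight of ten gaps move by no more than 0.5 kcal/mol; among the 72 pairs with a called gap in the gas phase the order is the same in the conductor-like model of toluene for 69, the other way round for none and too close to call for 3; the count takes in this pair too. Turning to a further pair of the class, carry the gap over from the gas phase to the conductor-like model of toluene unchanged and allow 0.5 kcal/mol, which covers eight cases of ten; against a gap's 0.2 kcal/mol, a barrier's own median move is 0.6 kcal/mol: twice as much or more; these numbers are on the change of medium alone, not on how true the continuum model is. For this pair the gap's move is 0.3 kcal/mol: within the 0.5 kcal/mol that covers eight cases of ten; and the order stands: the lower barrier is the 4-fluorophenyl member's in the gas phase and in the conductor-like model of toluene.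

How often such an estimate holds was counted on some computed cases of the class; for further cases it may hold less often.

The gas-phase barriers are better taken from ωB97M-V/def2-TZVP, which on the same geometries gives 21.6 kcal/mol for the 4-fluorophenyl member and 23.0 kcal/mol for the 2-chlorophenyl member.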